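`CC[N:2]=[N+:4]=[N-:3].COCC[C:6]#[CH:8]>>CC[n:2]1[n:4][n:3][c:6](CCOC)[cH:8]1`

`CC[N:2]=[N+:4]=[N-:3].FC(F)(F)OC[C:6]#[CH:8]>>CC[n:2]1[n:4][n:3][c:6](COC(F)(F)F)[cH:8]1`

One class holds both reactions shown: taken from left to right as drawn, either one is a 1,3-dipolar cycloaddition of an azide to an alkyne.

The two reactions differ in a single group: where the methoxymethyl member carries a methoxymethyl group, the trifluoromethoxy member carries a trifluoromethoxy group. On the left-hand side of each reaction stand two separate molecules, ethyl azide and a terminal alkyne. The azide is a chain of N2, which bears the ethyl group, the central N4 and the terminal N3; N4 carries a formal positive charge and N3 a formal negative one. In the alkyne, C8 bears a hydrogen and C6 bears a methylene carbon. On the right-hand side stands one molecule, with a five-membered ring of N2, N4, N3, C6 and C8. Two bonds are new there in both members: N2-C8 and N3-C6. The triple bond between C6 and C8 is gone; these two atoms remain bonded within the ring. The formal charges are gone as well. On both sides the changed group is attached to the methylene carbon on C6. It stands on no atom whose bonds change and next to none: one carbon lies between it and C6.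

The four numbers rest on the structures optimised at B3LYP-D3(BJ)/def2-SVP; which member has the lower, that is the more negative, reaction energy is said only for differences above 1.0 kcal/mol; for both members the reaction energy is taken between the separate, relaxed molecules of the two sides, right-hand side less left-hand side; what is compared throughout is the electronic reaction energy in the gas phase.

At B3LYP-D3(BJ)/def2-SVP, -76.6 kcal/mol is computed as the reaction energy of the methoxymethyl member, -78.8 kcal/mol as that of the trifluoromethoxy member; the trifluoromethoxy member's reaction energy is the lower of the two, by 2.2 kcal/mol.

At ωB97M-V/def2-TZVP the methoxymethyl member shows a reaction energy of -76.1 kcal/mol, the trifluoromethoxy member one of -78.7 kcal/mol; the difference comes to 2.6 kcal/mol, and the lower value belongs to the trifluoromethoxy member.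

The difference, the trifluoromethoxy member's reaction energy less the methoxymethyl member's, is what a formal exchange would cost or give: the trifluoromethoxy member's reaction forwards together with the methoxymethyl member's backwards.

The step from B3LYP-D3(BJ)/def2-SVP to ωB97M-V/def2-TZVP changes the reaction energy of the methoxymethyl member by +0.5 kcal/mol and that of the trifluoromethoxy member by +0.1 kcal/mol; the difference between the two changes by 0.4 kcal/mol, from -2.2 kcal/mol to -2.6 kcal/mol.

Within the class (420 counted pairs from 327 reactions), one reaction energy shifts by 0.6 kcal/mol and a pair's difference by 0.4 kcal/mol (median sizes); in eight pairs out of ten the difference changes by 0.8 kcal/mol at most; of 264 pairs with a lower member at B3LYP-D3(BJ)/def2-SVP, that member is still the lower at ωB97M-V/def2-TZVP in 237, the other one in none, and the call is too close in 27; that count includes this pair.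

Given a further pair from this class, the difference at B3LYP-D3(BJ)/def2-SVP serves as the estimate at ωB97M-V/def2-TZVP, to within 0.8 kcal/mol eight times out of ten; of the 264 ranked pairs the ranking survives in 237; single reaction energies are shifted more, but less than twice as much: 0.6 kcal/mol against 0.4 kcal/mol in the median; the 0.8 kcal/mol reflects how the differences scatter, not how accurate either level is.

Held against that rule, this pair's difference changes by 0.4 kcal/mol, within the rule's 0.8 kcal/mol; at B3LYP-D3(BJ)/def2-SVP as at ωB97M-V/def2-TZVP, the lower reaction energy belongs to the trifluoromethoxy member.

How often such an estimate holds was counted on some computed cases of the class; for further cases it may hold less often.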